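Notes on this pair of paths, for later use. Start with what is drawn. The dipole is `CC(C)(C)[N+:4](=[CH2:6])[O-:5]`. C6 is a bare methylene end with two hydrogens and a double bond to N4. N4 carries the formal positive charge and the tert-butyl group. O5 hangs on N4 with the formal negative charge. So the tert-butyl group sits on the middle atom of the dipole, next to both reacting ends, and C6 has no substituent at all. The alkene is `N#C/[CH:7]=[CH:9]\C#N`. C7 and C9 each bear one hydrogen and one cyano group, and the two cyano groups stand cis across the double bond. Each end of the alkene is therefore a carbon with a cyano group on it.

The whole change as drawn: `CC(C)(C)[N+:4](=[CH2:6])[O-:5].N#C/[CH:7]=[CH:9]\C#N>>CC(C)(C)[N:4]1[CH2:6][C@H:7](C#N)[C@H:9](C#N)[O:5]1`. C6-C7 forms, and O5-C9 forms. C6-N4 drops to a single bond, and C7-C9 drops to a single bond. The product is `CC(C)(C)[N:4]1[CH2:6][C@H:7](C#N)[C@H:9](C#N)[O:5]1`, a five-membered ring running through N4, C6, C7, C9 and O5, with the tert-butyl group still on N4 and a cyano group on each of C7 and C9.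

So where is the fork? The bonds do not separate the paths. Endo and exo make the same two bonds and end in the same product, and at the transition state each has its reacting atoms in a ring of five atoms. They go by name alone, endo on one side and exo on the other, with the cyano group as the reference group.

The forecaster reasoned that overlap between a cyano group and the dipole would be weak. It expected little electronic reward for the endo arrangement. It argued that the large tert-butyl group on N4 would repel two cyano groups coming in on the endo side. Repulsion between the cyano nitrogens and the oxygen region of the dipole should add to that. The forecaster expected that the exo path would have the lower barrier.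

Now the energies. Unless something else is named, an energy here is an electronic energy at ωB97M-V/def2-TZVP on geometries from B3LYP-D3(BJ)/def2-SVP in the gas phase and a barrier is counted from the separated molecules. The blind forecast that the exo path would have the lower barrier does not hold: the barrier in electronic energy above the separated molecules at ωB97M-V/def2-TZVP//B3LYP-D3(BJ)/def2-SVP in the gas phase on the exo path, 6.7 kcal/mol, and that on the endo path, 5.8 kcal/mol, are about the same.

Put as a single gap, the barrier in electronic energy above the separated molecules at ωB97M-V/def2-TZVP//B3LYP-D3(BJ)/def2-SVP in the gas phase of the endo path and that of the exo path lie 0.9 kcal/mol apart, which counts as about the same. That leaves the call on the two paths, and the endo path and the exo path lie too close to name a winner.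

Then the product side. Both paths arrive at the same ring, and the reaction energy in electronic energy between the separate, relaxed molecules of the two sides at ωB97M-V/def2-TZVP//B3LYP-D3(BJ)/def2-SVP in the gas phase on the exo path, -30.8 kcal/mol, and that on the endo path, -30.8 kcal/mol, are about the same.

What about the transition states themselves, with C6-C7 and O5-C9 in particular? The bond orders are of Wiberg's kind, in the IAO basis, at B3LYP-D3(BJ)/def2-SVP. The two paths are about the same in the C6-C7 distance, the O5-C9 distance, the mean share of their change in bond order that the two forming bonds have made and the synchronicity, all at the transition state. On where the transition state stands along the path, the transition state is central in both paths.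

A second pair of barriers belongs in these notes: the barrier in electronic energy above the separated molecules at B3LYP-D3(BJ)/def2-SVP in the gas phase on the endo path, 0.6 kcal/mol, is lower than that on the exo path, 2.9 kcal/mol.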